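`CCOC(=O)[C@H:2]([CH:9]=[CH2:1])[O:7][C:5]#[N:8]`

Six atoms make up the ring in which the bonds change at the saddle point: C1, C9, C2, O7, C5 and N8, in this sequence around it. Which structures carry these atoms? The reaction as drawn is `CCOC(=O)[C@H:2]([CH:9]=[CH2:1])[O:7][C:5]#[N:8]>>CCOC(=O)/[CH:2]=[CH:9]\[CH2:1][N:8]=[C:5]=[O:7]`.

As drawn, from left to right, this step is a [3,3]-sigmatropic rearrangement of an allylic cyanate or thiocyanate to an isocyanate or isothiocyanate.

What does the starting molecule hold? The reactant `[CH2:1]=[CH:9][C@H:2]([O:7][C:5]#[N:8])C(=O)OCC` is an open chain with one stereocentre, C2. This carbon bears one hydrogen and three further groups: the ethyl ester group, attached through its carbonyl carbon; the oxygen O7; and C9 of a vinyl group. C9 carries one hydrogen and is double-bonded to C1, a methylene end. O7 links C2 to C5, and C5 is triply bonded to the terminal nitrogen N8.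

Which bonds are made and broken? One bond forms and one breaks. N8-C1 forms and joins the two ends of the six-atom stretch. O7-C2 breaks and parts the oxygen from the stereocentre.

What becomes of the other bonds among these atoms? C5-O7 rises to a double bond, and N8-C5 drops to a double bond. C2-C9 rises to a double bond, and C9-C1 drops to a single bond.

Does anything else change? The ethyl ester group stands outside the six reacting atoms, and its own bonds are drawn alike on both sides. No hydrogen changes its carbon: C1 keeps two, C2 and C9 keep one each. No atom enters or leaves, and the two structures are isomers.

What is new in the product `CCOC(=O)/[CH:2]=[CH:9]\[CH2:1][N:8]=[C:5]=[O:7]`? An isocyanate group stands on C1 through N8. C2 is no longer a stereocentre. The new double bond C2-C9 is drawn with the ester group and C1 on the same side.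

B3LYP-D3(BJ)/def2-SVP, gas phase, for energies, geometries and harmonic frequencies alike; in this class one molecule passes through the saddle point, and both barriers count from the reactant at its lowest located minimum.

The energy that vibrations keep at absolute zero, the zero-point energy, differs between starting point and saddle point: that difference is added.

This reaction's barrier: 12.6 kcal/mol in electronic energy, 11.9 kcal/mol with zero-point energy; the correction is -0.7 kcal/mol.

168 reactions of the class are counted: their median correction is -0.9 kcal/mol, and four of five run from -1.4 kcal/mol to -0.6 kcal/mol.

For a further reaction of the class: its electronic barrier less 0.9 kcal/mol, margin 0.5 kcal/mol: enough in at least four of five counted reactions.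

12.6 kcal/mol less 0.9 kcal/mol leaves 11.7 kcal/mol; computed: 11.9 kcal/mol; the gap, 0.2 kcal/mol, lies inside the margin.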